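Take the reactant as drawn, `C[C:5]1=[C:8](C=O)[C@:10]2(C(F)(F)F)[CH:11]=[CH:2][C@H:6]1[O:7][C:3]2=O`, and look at what sits on the reacting atoms. C10 is a bridgehead carbon carrying the trifluoromethyl group, and it is bonded to C8, to C11 and to the lactone carbonyl carbon C3. Its neighbour C8 carries the formyl group, and C5, the double-bond partner of C8, carries the methyl group. The other bridgehead, C6, bears one hydrogen and is bonded to the lactone oxygen O7. C2 and C11 are joined by a second double bond. The drawing has a six-membered carbon ring spanned by a two-atom lactone bridge, and C3 and O7 are those two atoms.

What has to happen here? Two bonds break, C10-C3 and C6-O7. The bridge leaves as carbon dioxide, `O=[C:3]=[O:7]`, in which O7-C3 rises to a double bond. The ring stays behind as the substituted benzaldehyde `Cc1cccc(C(F)(F)F)c1C=O`.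

What would you predict from these structures alone? The forecaster reasoned that C10-C3 should stretch first. It argued that the formyl group on C8 and the trifluoromethyl group on C10 should stabilise the electron density left behind in the ring. Breaking C6-O7 first would put cation-like character at C6, which the forecaster judged unfavourable in a ring loaded with electron-withdrawing groups. The forecaster reasoned that a strongly exothermic step should reach its transition state early, with the structure still close to the reactant. The forecaster reasoned that the bridged bicycle and the emerging benzene ring should lower the barrier compared with an ordinary retro-cycloaddition. The forecaster expected one stage, a single continuous descent after the saddle.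

Now let us walk along the path and test all of this. What follows is electronic energy at B3LYP-D3(BJ)/def2-SVP in the gas phase wherever nothing else is named, with each barrier counted from the minimum at the reactant end of the path. Bond orders are Wiberg bond orders in the IAO basis.

Near the reactant end, the two bridge bonds are the place to look: at 3% of the stretch of the path in which the bonds change the electronic energy at B3LYP-D3(BJ)/def2-SVP in the gas phase is 4.7 kcal/mol above the minimum at the reactant end of the path, with C10-C3 at 1.60 Å (bond order 0.84), C6-O7 at 1.58 Å (0.82).

Where does the transition state lie? The transition state lies at 37% of the stretch of the path in which the bonds change. How high is that saddle? The calculation finds a barrier of 17.2 kcal/mol in electronic energy above the minimum at the reactant end of the path at B3LYP-D3(BJ)/def2-SVP in the gas phase. Right beside it stands a barrier of 22.2 kcal/mol in electronic energy above the minimum at the reactant end of the path at ωB97M-V/def2-TZVP//B3LYP-D3(BJ)/def2-SVP in the gas phase. The blind forecast of 28.0 kcal/mol for the barrier in electronic energy above the minimum at the reactant end of the path at B3LYP-D3(BJ)/def2-SVP in the gas phase lies 10.8 kcal/mol over the calculated value. On the position of the saddle, the blind forecast that the transition state would be early does not hold: judged by how far the bond changes have come, the transition state is central.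

Do the two bonds change together or one after the other? You need to compare them bond by bond. At the transition state, C6-O7 is further along than C10-C3. C6-O7 reaches half of its change at 37% of the stretch of the path in which the bonds change. C10-C3 reaches half of its change at 49% of that stretch. The blind forecast that C10-C3 would change before C6-O7 along the path has the numbers leaning against it: they put C6-O7 ahead, though not by enough on every measure for a firm call.

Past the saddle, keep your eye on the same two bonds and on the energy. At 77% of the stretch of the path in which the bonds change the electronic energy at B3LYP-D3(BJ)/def2-SVP in the gas phase is 4.4 kcal/mol below the minimum at the reactant end of the path, with C10-C3 at 2.19 Å (bond order 0.17), C6-O7 at 2.20 Å (0.07).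

How many stages does the path have, then? The blind forecast that the path would run in one stage holds: the path runs in one stage.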